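On seeing `O=[S@@:3](c1cc(F)cc(F)c1)[O:2][CH2:9][C:1]#[CH:8]>>O=[S@:3](c1cc(F)cc(F)c1)([CH:8]=[C:1]=[CH2:9])=[O:2]`, the forecaster pictured the sulfur lone pair reaching across to the alkyne end C8. The step drawn here, read from left to right, is a [2,3] rearrangement of a propargyl sulfinate to an allenyl sulfone.

The drawing itself is easy to read. On the left, S3 carries the aryl ring with its two fluorine atoms, one oxygen drawn double and O2 drawn single. O2 is joined to the methylene carbon C9, C9 is joined to C1, and C1 carries a triple bond to the terminal carbon C8. On the right, S3 has two oxygens drawn double, the same aryl ring and a new partner in C8. The three carbons now run C8, C1, C9 as an allene, with C9 as its methylene end and C8 still holding its one hydrogen. One new bond forms, C8-S3, and one breaks, C9-O2. As drawn, C8-C1 goes from a triple to a double bond, C1-C9 rises to a double bond and O2-S3 rises to a double bond.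

The forecaster reasoned that these atoms would shift in one coupled motion through a cyclic transition state. It assumed that no charged intermediate would be needed. The forecaster argued that the weak sulfur-oxygen single bond of the ester would give way to a strong sulfur-oxygen double bond and a strong sulfur-carbon bond. It concluded that the product should lie well below the reactant. The forecaster inferred that the transition state should not come late. The breaking C9-O2 bond should be stretched substantially, and the forming C8-S3 bond should still be long. The forecaster concluded that the transition state would be central. The forecaster thought that the two fluorine atoms would pull electron density from sulfur and dull its lone pair. That should add a little to the barrier. Organising the cyclic array should cost something as well. The forecaster reasoned that both costs would belong in its single figure for the barrier in free energy.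

What do the two changing bonds look like at the top of the path? The calculation locates the saddle point with a single imaginary frequency of 164i cm-1. At the sulfur end the optimised structure has a C8-S3 distance of 1.94 Å at the transition state, beside a C8-S3 distance of 1.80 Å at the product end of the path. The blind forecast of 2.45 Å for C8-S3 at the transition state is 0.51 Å longer than the calculated value. At the oxygen end the path starts from a C9-O2 distance of 1.43 Å at the reactant end of the path and arrives at a C9-O2 distance of 1.57 Å at the transition state. The forecast of 1.98 Å for C9-O2 is 0.41 Å longer than the calculated value.

The bond orders are of Wiberg's kind, in the IAO basis and the charges are IAO charges, at B3LYP-D3(BJ)/def2-SVP. On that measure the saddle point carries a bond order of 0.61 for C8-S3 at the transition state and a bond order of 0.74 for C9-O2. Along the loop stand a bond order of 1.19 for C1-C9, a bond order of 0.85 for O2-S3 and a bond order of 2.08 for C8-C1. Set against the two ends of the path, C8-S3 stands at 82% of its change in bond order, and C9-O2 stands at 22% of its change in bond order. On average the two forming and breaking bonds stand at 52% of their change in bond order, with a synchronicity of 0.42 at the transition state. The blind forecast that the transition state would be central holds: the transition state is central. At the transition state, C8-S3 is further along than C9-O2. In the motion across the saddle point, C8-S3 makes up 81% of the stretching of the two forming and breaking bonds in the imaginary mode, and C9-O2 makes up 19% of the stretching of the two forming and breaking bonds in the imaginary mode.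

And the charges on the atoms that change partners? The path carries S3 with a charge of 1.24 e at the reactant end of the path over to S3 with a charge of 1.66 e at the transition state. The oxygen goes from O2 with a charge of -0.56 e at the reactant end of the path to O2 with a charge of -0.62 e at the transition state. At the alkyne end the stretch takes C8 with a charge of -0.20 e at the reactant end of the path to C8 with a charge of -0.36 e at the transition state.

That leaves the energy of the step. The level is ωB97M-V/def2-TZVP//B3LYP-D3(BJ)/def2-SVP in the gas phase and the energies are given in free energy (low modes after Grimme, 1 M), unless something else is named; a barrier is counted from the reactant at its lowest located minimum. For the two sides of the drawing, the calculation gives a -13.3 kcal/mol reaction energy in free energy (low modes after Grimme, 1 M) between the separate, relaxed molecules of the two sides at ωB97M-V/def2-TZVP//B3LYP-D3(BJ)/def2-SVP in the gas phase. The climb itself comes out as a barrier of 29.5 kcal/mol in free energy (low modes after Grimme, 1 M) above the reactant at its lowest located minimum at ωB97M-V/def2-TZVP//B3LYP-D3(BJ)/def2-SVP in the gas phase. The blind forecast of 27.0 kcal/mol for the barrier in free energy (low modes after Grimme, 1 M) above the reactant at its lowest located minimum at ωB97M-V/def2-TZVP//B3LYP-D3(BJ)/def2-SVP in the gas phase lies 2.5 kcal/mol under the calculated value.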